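`C[Si:4](C)(C)[C:3](c1ccc(Cl)cc1)=[O:6]`

Notes to self, acylsilane step. Start with what sits where. C3 is the carbonyl carbon. It carries Si4, the para-chlorophenyl ring and O6, the last by a double bond. Si4 bears three methyl groups besides C3. The ring and its chlorine look the same on both sides of the arrow.

The step as drawn: `C[Si:4](C)(C)[C:3](c1ccc(Cl)cc1)=[O:6]>>C[Si:4](C)(C)[O:6][C:3]c1ccc(Cl)cc1`.

The step drawn here, read from left to right, is a 1,2-shift of silicon from carbon to oxygen in an acylsilane.

Reading the two sides, Si4-O6 forms and Si4-C3 breaks. C3-O6 drops to a single bond. On the right, C3 holds only O6 and the ring, and Si4 sits on O6 with its three methyl groups.

What would one expect from these structures alone? The forecaster pictured Si4 touching C3 and O6 at once in a roughly pentacoordinate bridge. It reasoned that Si4-C3 and Si4-O6 would change together, in one stage, with no hidden second stage. The forecaster thought the strong new silicon-oxygen bond would be the engine of the shift, but it argued that the divalent C3 would still put the product above the reactant. A transition state resembling the product should follow from that, late on the way. The forecaster reasoned that making the divalent carbon would push the barrier up and that the forming silicon-oxygen bond would hold it down.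

Now the path, from the reactant end. Barriers are counted from the minimum at the reactant end of the path; unless something else is named they are given in electronic energy, in the gas phase, at B3LYP-D3(BJ)/def2-SVP. By bond order is meant the Wiberg bond order in the IAO basis, by charge the IAO charge.

Where does the transition state lie? The transition state lies at 33% of the stretch of the path in which the bonds change. Si4 is the atom to watch there, through its bonds to O6 and C3. 33% into the stretch of the path in which the bonds change, the electronic energy at B3LYP-D3(BJ)/def2-SVP in the gas phase stands at 35.2 kcal/mol above the minimum at the reactant end of the path; Si4-O6 is 1.88 Å long (bond order 0.41), Si4-C3 is 2.04 Å long (0.48). At the transition state, Si4-C3 is less advanced than Si4-O6.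

Now the height of the climb. The calculation gives a barrier in electronic energy above the minimum at the reactant end of the path at ωB97M-V/def2-TZVP//B3LYP-D3(BJ)/def2-SVP in the gas phase that comes to 28.4 kcal/mol. Next to it stands a barrier in electronic energy above the minimum at the reactant end of the path at B3LYP-D3(BJ)/def2-SVP in the gas phase that comes to 35.2 kcal/mol. The blind forecast of 29.0 kcal/mol for the barrier in electronic energy above the minimum at the reactant end of the path at B3LYP-D3(BJ)/def2-SVP in the gas phase was 6.2 kcal/mol too low.

Now the position of the saddle point: the blind forecast that the transition state would be late does not hold: judged by how far the bond changes have come at the transition state, 51% on average (under 40% early, over 60% late), the transition state is central; the per cent of the stretch says where it lies on the way, which is another measure.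

The blind forecast that the path would run in one stage does not hold: the path runs in two stages through a single transition state, with no minimum between them.

Do Si4-O6 and Si4-C3 change together or one after the other? The forecast that the two bonds would change together along the path is one that the numbers lean against: they put Si4-O6 ahead of Si4-C3 at the transition state, though not by enough on every measure for a firm call.

Then Si4-C3 and Si4-O6 once more. 99% into the stretch of the path in which the bonds change, the electronic energy at B3LYP-D3(BJ)/def2-SVP in the gas phase stands at 29.8 kcal/mol above the minimum at the reactant end of the path; Si4-O6 is 1.76 Å long (bond order 0.62), Si4-C3 is 2.46 Å long (0.09). For the whole step, the calculation has a reaction energy in electronic energy between the minima at the two ends of the path at B3LYP-D3(BJ)/def2-SVP in the gas phase that comes to 27.9 kcal/mol.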